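Which groups sit on the reacting atoms? The alkyne `C[C:4]#[C:7]C` carries one methyl group on each of its two triple-bonded carbons, C4 and C7. The sulfenic acid `CC[S:2][OH:6]` carries an ethyl group on S2, and S2 is bonded to O6, which bears H6.

As drawn, from left to right, this step is a syn addition of a sulfenic acid to an alkyne over five centres, giving the vinyl sulfoxide.

Which existing bonds change? The O6-H6 bond breaks. C4-C7, a triple bond in the alkyne, is a double bond in the product. The sulfur-oxygen bond, drawn single in the acid, is drawn double in the product.

What is new in the product `CC[S@@:2](/[C:7](C)=[CH:4]/C)=[O:6]`? C4-H6 forms and C7-S2 forms. C4 now bears the former H6 and a methyl group; C7 bears S2 and a methyl group; S2 bears the ethyl group, C7 and a doubly bonded O6, and it is drawn as a stereocentre.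

In this class two molecules meet at the saddle point; level, geometries and harmonic frequencies: B3LYP-D3(BJ)/def2-SVP; ideal gases, 298.15 K, 1 atm each; barriers count from the separated molecules.

A free energy of activation holds more than the electronic barrier: the changes in zero-point energy and thermal enthalpy, and the entropy change times minus the temperature.

This step's correction, +10.8 kcal/mol, is the barrier in free energy, 22.0 kcal/mol, less the electronic barrier, 11.2 kcal/mol.

+12.9 kcal/mol is the entropy term by itself: where two molecules moved and turned freely, one unit does so at the saddle point, and the rest has become vibration.

The class is counted over 338 steps: their median correction is +10.7 kcal/mol, and four in five of them fall between +9.4 kcal/mol and +12.2 kcal/mol; the step told here lies inside that range.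

The class's lesson for a further step: electronic barrier plus 10.7 kcal/mol for the barrier in free energy; a margin of 1.5 kcal/mol covered at least four in five counted steps.

This step's own sum, 21.9 kcal/mol, misses the computed 22.0 kcal/mol by 0.1 kcal/mol: inside the margin.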